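Start with the step as drawn: `[CH2:8]=[NH+:7][CH2-:9].C/[CH:2]=[CH:1]\C1CCC1>>C[C@@H:2]1[CH2:8][NH:7][CH2:9][C@@H:1]1C1CCC1`. C2 carries a methyl group and C1 a cyclobutane ring, so the two alkene carbons bear different groups. C8 and C9 carry hydrogens alone, and N7, with its own hydrogen, stands between them. The step drawn here, read from left to right, is a 1,3-dipolar cycloaddition of an azomethine ylide to an alkene. Partner A is `[CH2:8]=[NH+:7][CH2-:9]`, which bears N7, C8 and C9, and partner B is `C/[CH:2]=[CH:1]\C1CCC1`, which bears C1 and C2.

The structures demand two new bonds: C8-C2 and C9-C1 form, and a five-membered ring closes. C8-N7 drops to a single bond, and C2-C1 drops to a single bond. That leaves several things to establish. Do the new bonds progress at equal pace, given the different groups on C1 and C2? Which partner gives up electrons? What does the shape of the saddle point cost, and how high is the barrier?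

Begin with geometry. The optimised saddle point, endo with methyl as the reference group, has lengths of 2.47 Å for C8-C2 and 2.50 Å for C9-C1 at the transition state. For comparison, the closed ring has C8-C2 at 1.54 Å at the product end of the path and C9-C1 at 1.55 Å.

Distances alone leave the progress of each bond open, so bond orders are needed. The bond orders are of Wiberg's kind, in the IAO basis and the charges are IAO charges, at B3LYP-D3(BJ)/def2-SVP. C8-C2 has made 25% of its change in bond order at the transition state, and C9-C1 has made 24% of its change in bond order. At the transition state, C8-C2 and C9-C1 are about equally far along. Inside the partners, the calculation has C8-N7 with a bond order of 1.34 at the transition state, N7-C9 with a bond order of 1.34 and C2-C1 with a bond order of 1.65. Where does this place the saddle point on the path? The transition state is early.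

Now the direction of electron flow. Partner A has given up 0.11 e of charge at the transition state, and partner B has taken up 0.11 e of charge at the transition state.

Next come the energies. Unless the sentence names something else, read every energy as electronic energy at ωB97M-V/def2-TZVP on geometries from B3LYP-D3(BJ)/def2-SVP in the gas phase and every barrier as measured from the complex of the two partners. What does bending each partner into shape cost? The electronic distortion energy of partner A at B3LYP-D3(BJ)/def2-SVP in the gas phase, 5.9 kcal/mol, and that of partner B, 5.4 kcal/mol, are about the same. Against this cost stands an electronic interaction energy of -11.8 kcal/mol between the two distorted partners at the transition state at B3LYP-D3(BJ)/def2-SVP in the gas phase. How high, then, is the climb? The calculation gives a barrier of 8.3 kcal/mol in electronic energy above the complex of the two partners at ωB97M-V/def2-TZVP//B3LYP-D3(BJ)/def2-SVP in the gas phase. And where does the step end? The path closes with a reaction energy that comes to -65.6 kcal/mol in electronic energy between the minima at the two ends of the path at ωB97M-V/def2-TZVP//B3LYP-D3(BJ)/def2-SVP in the gas phase.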